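How high is the barrier of this step, when one saddle point seems to carry several different numbers?

Start with what is drawn. In `[CH:6]1=[C:9](C2CCC2)[CH2:1]O[CH2:3]1` the ring oxygen stands between C1 and C3, and each of these two carbons carries a hydrogen that leaves: H1 on C1, H3 on C3. C9 bears the cyclobutyl group and is joined to C1, while C6 is joined to C3, and C9 and C6 share the ring's one double bond. H1-C1 and C3-H3 break, H1-H3 forms, and C1-C9 and C6-C3 gain double-bond character while C6-C9 drops in bond order, which leaves the aromatic ring of `c1cc(C2CCC2)co1` and dihydrogen.

The step drawn here, read from left to right, is a loss of dihydrogen from a five-membered ring (a 1,4-elimination across the ring).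

The forecaster reasoned that two strong carbon-hydrogen bonds had to stretch before the new hydrogen-hydrogen bond and the forming ring could pay anything back. It thought the ring oxygen would weaken those bonds somewhat. The cyclobutyl group should stay remote and take no part. The forecaster reasoned that trading two carbon-hydrogen bonds for one hydrogen-hydrogen bond and one further pi bond would leave the products uphill of the reactant. It expected the bare electronic surface to show more of that climb, with zero-point energy left out.

Now to the numbers. Unless something else is named, an energy here is an electronic energy at ωB97M-V/def2-TZVP on geometries from B3LYP-D3(BJ)/def2-SVP in the gas phase, and a barrier is counted from the reactant at its lowest located minimum. For this saddle point the calculation finds a 54.6 kcal/mol barrier in electronic energy above the reactant at its lowest located minimum at ωB97M-V/def2-TZVP//B3LYP-D3(BJ)/def2-SVP in the gas phase. On the height of that climb, the blind forecast of 53.0 kcal/mol for the barrier in electronic energy above the reactant at its lowest located minimum at ωB97M-V/def2-TZVP//B3LYP-D3(BJ)/def2-SVP in the gas phase came out 1.6 kcal/mol too low, which counts as a hit. For the step as a whole, the computed result is a reaction energy of 15.0 kcal/mol in electronic energy between the separate, relaxed molecules of the two sides at ωB97M-V/def2-TZVP//B3LYP-D3(BJ)/def2-SVP in the gas phase. The blind forecast of 17.0 kcal/mol for the reaction energy in electronic energy between the separate, relaxed molecules of the two sides at ωB97M-V/def2-TZVP//B3LYP-D3(BJ)/def2-SVP in the gas phase came out 2.0 kcal/mol too high, which counts as a hit.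

Now keep the same saddle point and change only the kind of energy. Zero-point energy comes in first, with a 50.1 kcal/mol barrier in electronic energy with zero-point energy above the reactant at its lowest located minimum at ωB97M-V/def2-TZVP//B3LYP-D3(BJ)/def2-SVP in the gas phase. The enthalpy of activation is the enthalpy difference between saddle point and reactant: electronic energy plus zero-point energy plus the thermal energy of motion at the chosen temperature, with the pressure-volume term included. Next comes a 49.6 kcal/mol barrier in enthalpy above the reactant at its lowest located minimum at ωB97M-V/def2-TZVP//B3LYP-D3(BJ)/def2-SVP in the gas phase. Free energy then brings a 50.6 kcal/mol barrier in free energy (harmonic, 1 atm) above the reactant at its lowest located minimum at ωB97M-V/def2-TZVP//B3LYP-D3(BJ)/def2-SVP in the gas phase. With the low modes treated after Grimme, the same saddle point has a 50.7 kcal/mol barrier in free energy (low modes after Grimme, 1 atm) above the reactant at its lowest located minimum at ωB97M-V/def2-TZVP//B3LYP-D3(BJ)/def2-SVP in the gas phase. The standard state is the remaining choice. Here the harmonic treatment shows a 50.6 kcal/mol barrier in free energy (harmonic, 1 M) above the reactant at its lowest located minimum at ωB97M-V/def2-TZVP//B3LYP-D3(BJ)/def2-SVP in the gas phase. The series ends with a 50.7 kcal/mol barrier in free energy (low modes after Grimme, 1 M) above the reactant at its lowest located minimum at ωB97M-V/def2-TZVP//B3LYP-D3(BJ)/def2-SVP in the gas phase.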